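What sits around the reacting atoms? The starting structure is `C[C@@:8]1([CH:2]=O)[CH:7]=[CH:4][CH:3]=[C:5]1c1ncco1`. Its drawn ring has five members, all carbon. C8 carries a methyl group and a formyl group, whose carbon is C2. On one side of C8 stands C7, which bears a hydrogen. On the other side stands C5, which bears the oxazole ring. Double bonds join C7 to C4 and C3 to C5.

Where can the formyl carbon go? It has two ring neighbours of C8 to choose from, and each choice is one path. One path is `C[C@@:8]1([CH:2]=O)[CH:7]=[CH:4][CH:3]=[C:5]1c1ncco1>>C[C:8]1=[CH:7][CH:4]=[CH:3][C@:5]1(c1ncco1)[CH:2]=O`, the shift onto the substituted carbon. Here C2-C8 breaks and C2-C5 forms, while C8-C7 and C3-C4 rise to double bonds and C5-C3 and C4-C7 drop to single bonds. Its product is `CC1=CC=C[C@@]1(C=O)c1ncco1`. The other path is `C[C@@:8]1([CH:2]=O)[CH:7]=[CH:4][CH:3]=[C:5]1c1ncco1>>C[C:8]1=[C:5](c2ncco2)[CH:3]=[CH:4][C@H:7]1[CH:2]=O`, the shift away from the group. Here C2-C8 breaks and C2-C7 forms, while C8-C5 and C4-C3 rise to double bonds and C7-C4 and C3-C5 drop to single bonds. Its product is `CC1=C(c2ncco2)C=C[C@H]1C=O`.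

What would one expect from the structures alone? The forecaster reasoned that the difference would have to come from the substituents at the receiving carbon. It reasoned that the shift away from the group would send the formyl carbon to a carbon bearing only hydrogen, and that the oxazole ring would stay conjugated with the diene. The forecaster expected that the shift onto the substituted carbon would have to build a second quaternary centre. It thought that the oxazole ring would have to twist out of line with the diene, and that this conjugation would be lost. The forecaster expected that the shift toward C7 would have the lower barrier, and it guessed a size for the gap.

The setting, unless another is named: electronic energy, ωB97M-V/def2-TZVP//B3LYP-D3(BJ)/def2-SVP, the gas phase, with a barrier measured from the reactant at its lowest located minimum. On the order of the two paths, the blind forecast that the shift away from the group path would have the lower barrier holds: the barrier in electronic energy above the reactant at its lowest located minimum at ωB97M-V/def2-TZVP//B3LYP-D3(BJ)/def2-SVP in the gas phase on the shift onto the substituted carbon path, 16.9 kcal/mol, is higher than that on the shift away from the group path, 15.0 kcal/mol. The blind forecast of 3.0 kcal/mol for the gap by which the shift away from the group path would lie below the other, both barriers taken in electronic energy above the reactant at its lowest located minimum at ωB97M-V/def2-TZVP//B3LYP-D3(BJ)/def2-SVP in the gas phase, came out 1.1 kcal/mol too large, which counts as a hit.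

What do the two saddle points look like? By bond order is meant the Wiberg bond order in the IAO basis, by charge the IAO charge, at B3LYP-D3(BJ)/def2-SVP. The transition state is central in both paths. With C5 as the receiving carbon, C2-C5 at the transition state of the shift onto the substituted carbon path, 1.90 Å, is shorter than C2-C8, 1.96 Å. With C7 as the receiving carbon, C2-C7 at the transition state of the shift away from the group path, 1.87 Å, and C2-C8, 1.88 Å, are about the same.

What about the charges at these two points? The two paths are about the same in the charge on C2 and the charge on C8, all at the transition state. The receiving carbons are the place to compare next, and the optimised structures have C5 with a charge of -0.04 e at the transition state of the shift onto the substituted carbon path and C7 with a charge of -0.14 e at the transition state of the shift away from the group path.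

What is the verdict on the two paths? The shift away from the group path is favoured over the shift onto the substituted carbon path, of the paths computed. In the calculation, the barrier in electronic energy above the reactant at its lowest located minimum at ωB97M-V/def2-TZVP//B3LYP-D3(BJ)/def2-SVP in the gas phase of the shift onto the substituted carbon path lies 1.9 kcal/mol above that of the shift away from the group path. One further pair of barriers stands beside these: the barrier in electronic energy above the reactant at its lowest located minimum at B3LYP-D3(BJ)/def2-SVP in the gas phase on the shift onto the substituted carbon path, 17.3 kcal/mol, is higher than that on the shift away from the group path, 14.4 kcal/mol.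

Do the two products stand apart as well? Both are isomers of the starting structure, each with the formyl group on a new ring carbon. For the energy of each change, the reaction energy in electronic energy between the reactant and the product, each at its lowest located minimum at ωB97M-V/def2-TZVP//B3LYP-D3(BJ)/def2-SVP in the gas phase on the shift onto the substituted carbon path, 4.2 kcal/mol, is higher than that on the shift away from the group path, -0.1 kcal/mol.

One bond remains to compare, the one that breaks on both paths. C2-C8 at the transition state of the shift away from the group path, 1.88 Å, is shorter than that bond at the transition state of the shift onto the substituted carbon path, 1.96 Å.

Does the C2-C8 distance at the transition state go along with the barrier here?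

In this pair the lower barrier in electronic energy above the reactant at its lowest located minimum at ωB97M-V/def2-TZVP//B3LYP-D3(BJ)/def2-SVP in the gas phase goes with the shorter C2-C8 distance at the transition state.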